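Which bonds change in the step `C[C:5](O[C:6](O)=[O:1])=[C:7]=O>>C[C:5]12O[C:6]1(O)[O:1][C:7]2=O`, and how high is its barrier?

A class here gathers steps in which the same bonds change; in this step a carbon-carbon bond forms, a carbon-oxygen bond forms, a carbon-carbon double bond becomes a single bond and a carbon-oxygen double bond becomes a single bond; its fellow members are steps that start from one molecule, from a public data set, recomputed here. Of a structure only the changing bonds, and which of them have an atom in common, decide on membership; 9 non-hydrogen atoms is the largest member's size.

The reactant is a ketene: C5 carries a methyl group and is doubly bonded to C7, and C7 bears a terminal oxygen by a double bond. Also on C5 sits a single oxygen that bridges to C6, the carbon of a carbonic acid monoester, and C6 bears a hydroxyl group and the doubly bonded O1. C7 and O1 are the two ends of a chain of five atoms: C7, C5, the bridging oxygen, C6, O1. Two bonds form. C6-C5 forms between the two carbons that the bridging oxygen links, and C7-O1 forms between the ends of the chain. C5-C7 drops to a single bond, and C6-O1 drops to a single bond. New in the product are a three-membered ring of C5, C6 and the bridging oxygen and, sharing the C6-C5 bond with it, a second ring of C5, C6, O1 and C7. C5 now bears four non-hydrogen neighbours, C6 bears three oxygens and C5, and C7 is the carbonyl carbon of a lactone, set between C5 and O1.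

Electronic energies in the gas phase, barriers from the minimum at the reactant end of the path; both levels on geometries from B3LYP-D3(BJ)/def2-SVP. -3.1 kcal/mol: by so much this step's barrier moves from B3LYP-D3(BJ)/def2-SVP, 48.6 kcal/mol, to ωB97M-V/def2-TZVP, 45.5 kcal/mol. In its class, 118 steps computed alike, the same change comes to -2.7 kcal/mol in the median and to between -4.7 kcal/mol and -1.2 kcal/mol in eight of ten: this step lies inside that span. Take the barrier at B3LYP-D3(BJ)/def2-SVP of a next step computed alike and add the median of its class; the barrier at ωB97M-V/def2-TZVP should lie within 2.0 kcal/mol of that: the sum lay that near in eight of ten or more of the steps counted. This step's own barriers, 48.6 kcal/mol at B3LYP-D3(BJ)/def2-SVP and 45.5 kcal/mol at ωB97M-V/def2-TZVP, differ by 3.1 kcal/mol; the class's median added gives a sum of 45.9 kcal/mol, 0.4 kcal/mol away: within the allowance. The 118 steps counted include this step.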